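At the reactant end of the path I have two molecules on the table, `Cl[Si:8]Cl` and `Fc1cc(F)cc([SiH3:1])c1`, and every bond in them stands as drawn. The first is a small one: Si8 carries two chlorines and nothing else. The second has Si1 on a six-membered ring, with three hydrogens on Si1, one of them named H1, and two fluorines on the ring, each meta to Si1. The product side of the drawing is `Fc1cc(F)cc([SiH2:1][SiH:8](Cl)Cl)c1`. Lay the two sides next to each other, the way one checks a scheme before ordering reagents, and the bookkeeping comes to three bonds: Si8-Si1 forms, Si8-H1 forms and Si1-H1 breaks. In the drawing H1 has changed hands from Si1 to Si8, and Si8 now has four bonds, to the two chlorines, to Si1 and to the former H1. Si1 also has four: the ring, two hydrogens and Si8. The chlorines stay on Si8, and the ring with its fluorines is drawn the same on both sides.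

The step drawn here, read from left to right, is an insertion of a silylene into the Si-H bond of a hydrosilane.

That much anyone can read from the drawing. What it leaves open is how much energy the change takes and where along the way the top of the climb comes. Two notes for reading on: unless the sentence names something else, read every energy as electronic energy at B3LYP-D3(BJ)/def2-SVP in the gas phase and every barrier as measured from the complex of the two partners, and bond orders are Wiberg bond orders in the IAO basis and charges are IAO charges.

The atoms to keep an eye on are Si8, Si1 and H1. Partway up the climb, where do these three stand, and what has the energy come to? 25% of the way along the stretch of the path in which the bonds change, the electronic energy at B3LYP-D3(BJ)/def2-SVP in the gas phase lies 14.4 kcal/mol above the complex of the two partners; Si8-Si1 measures 2.74 Å (bond order 0.23), Si8-H1 measures 1.89 Å (0.27), Si1-H1 measures 1.52 Å (0.69).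

H1 is the atom to follow from here. Where does the transition state lie? The transition state lies at 66% of the stretch of the path in which the bonds change. Anyone planning this step wants to know the price: how high is that top? The calculation gives a barrier that comes to 25.0 kcal/mol in electronic energy above the complex of the two partners at B3LYP-D3(BJ)/def2-SVP in the gas phase. The same structure carries a barrier that comes to 20.6 kcal/mol in electronic energy above the complex of the two partners at ωB97M-V/def2-TZVP//B3LYP-D3(BJ)/def2-SVP in the gas phase.

What do the three bonds around H1 look like at the top? 66% of the way along the stretch of the path in which the bonds change, the electronic energy at B3LYP-D3(BJ)/def2-SVP in the gas phase lies 25.0 kcal/mol above the complex of the two partners; Si8-Si1 measures 2.41 Å (bond order 0.65), Si8-H1 measures 1.72 Å (0.57), Si1-H1 measures 1.73 Å (0.35). How far has the change gone there, counted over all three bonds? The three forming and breaking bonds have made 61% of their change in bond order at the transition state, on average: by that measure (under 40% early, over 60% late) it is late; where it lies on the way, in per cent of the stretch, is another measure. The path has a single stage.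

Past the top, how do Si8-Si1, Si8-H1 and Si1-H1 stand? 98% of the way along the stretch of the path in which the bonds change, the electronic energy at B3LYP-D3(BJ)/def2-SVP in the gas phase lies 12.3 kcal/mol above the complex of the two partners; Si8-Si1 measures 2.33 Å (bond order 0.90), Si8-H1 measures 1.54 Å (0.83), Si1-H1 measures 2.27 Å (0.05). The path goes on beyond the point at 98% of that stretch: the energy there is still 38.0 kcal/mol above the minimum at the product end of the path. In the calculation the step carries a -25.7 kcal/mol reaction energy in electronic energy between the minima at the two ends of the path at B3LYP-D3(BJ)/def2-SVP in the gas phase.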